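Here is the problem. Formic acid, `O=CO`, and propene, `C=CC`, combine as `O[CH:8]=[O:5].C[CH:9]=[CH2:1]>>C[CH:9]1[O:5][CH:8](O)[CH2:1]1`. How high is the barrier for this step, and what is its reaction energy? The convention for the answer is this: barriers are counted from the separate reactants, each as the data set optimised it on its own; unless something else is named they are given in electronic energy, in the gas phase, at B3LYP-D3/TZVP. The energies are the RGD1 data set's own, at B3LYP-D3/TZVP; the set assigned the saddle point to this reaction with a trained classifier and reports no path followed from it at a DFT level; bond orders and charges are ours, at B3LYP-D3(BJ)/def2-SVP on the data set's geometries.

Now the solution, and you begin with the drawings. What do you see on the left? One reactant has a carbonyl group, C8 doubly bonded to O5, with a hydroxyl group on C8. The other has a carbon-carbon double bond between C9, which bears the methyl group, and C1, a methylene end. What do you see on the right? One molecule, a ring of four atoms: C9, O5, C8 and C1. The methyl group still stands on C9 and the hydroxyl group on C8.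

Which bonds change, then? Read round the ring. C1-C8 forms. C9-O5 forms. C9-C1 drops to a single bond, and C8-O5 drops to a single bond as well. Which atoms pair up? The methylene carbon C1 bonds to the carbonyl carbon C8, and the methyl-bearing C9 bonds to the oxygen O5. The four reacting atoms form a ring of four atoms at the saddle point too.

What does that saddle point look like? You ask about the two new contacts, and the calculation gives C1-C8 at 1.88 Å and C9-O5 at 2.07 Å at the transition state. How much bonding is there in each? One note on terms: by bond order is meant the Wiberg bond order in the IAO basis, by charge the IAO charge, at B3LYP-D3(BJ)/def2-SVP on the data set's geometries. On how far each has come: C1-C8 has made 53% of its change in bond order at the transition state, and C9-O5 has made 35% of its change in bond order. What of the two double bonds? The calculation gives a bond order of 1.26 for C9-C1 and a bond order of 1.25 for C8-O5. Where does the transition state stand between the two sides? On average, the two forming bonds have made 44% of their change in bond order on average, and this is a central transition state.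

How is the charge spread over the four atoms? For the two that make the carbon-carbon bond the calculation gives -0.40 e on C1 at the transition state and 0.39 e on C8. For the other pair it gives 0.12 e on C9 and -0.61 e on O5.

Now you have the picture of the saddle point, and the question of the problem is due. How high does it stand? The calculation gives a barrier of 49.4 kcal/mol in electronic energy at B3LYP-D3/TZVP in the gas phase (above the separate reactants, each as the data set optimised it on its own). And how do the two sides compare in energy? The calculation gives a reaction energy of 5.0 kcal/mol in electronic energy at B3LYP-D3/TZVP in the gas phase (between the molecules of the two sides, each as the data set optimised it on its own). What does the ring have to pay to open again? For the back reaction the calculation gives a 44.5 kcal/mol reverse barrier in electronic energy at B3LYP-D3/TZVP in the gas phase (above the product as the data set optimised it on its own).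

In short: a barrier of 49.4 kcal/mol in electronic energy at B3LYP-D3/TZVP in the gas phase (above the separate reactants, each as the data set optimised it on its own); a reaction energy of 5.0 kcal/mol in electronic energy at B3LYP-D3/TZVP in the gas phase (between the molecules of the two sides, each as the data set optimised it on its own).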